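`c1ccc([C:9]#[N+:8][S-:2])cc1.FC(F)(F)C[C:4]#[CH:3]>>FC(F)(F)C[c:4]1[c:9](-c2ccccc2)[n:8][s:2][cH:3]1`

`c1ccc([C:9]#[N+:8][S-:2])cc1.c1cncc(C[C:4]#[CH:3])c1>>c1ccc(-[c:9]2[n:8][s:2][cH:3][c:4]2Cc2cccnc2)cc1`

Each of the two reactions drawn here, read from left to right, is a 1,3-dipolar cycloaddition of a nitrile sulfide to an alkyne.

The single change between the two structures lies in the alkyne: the trifluoromethyl member has a trifluoromethyl group where the 3-pyridyl member has a 3-pyridyl ring. The nitrile sulfide is the same molecule in both. Its chain runs from a phenyl ring through C9 and N8 to S2, with a triple bond C9-N8, a formal positive charge on N8 and a formal negative charge on S2. The alkyne in each member is terminal: C3 carries a hydrogen, C4 carries a methylene carbon, and C4-C3 is the triple bond. Two bonds form in both members, C9-C4 and S2-C3. As drawn, no bond breaks: C9-N8 and C4-C3 both remain as bonds of the new ring. The changed group is bonded to the methylene carbon, and that one carbon stands between the group and C4, the atom that gains the bond to C9. In the trifluoromethyl member the attachment is through the carbon bearing three fluorines; in the 3-pyridyl member it is through a ring carbon one atom removed from the ring nitrogen. Each product is an isothiazole, a five-membered ring of three carbons, one nitrogen and one sulfur. On this ring, C9 bears the phenyl ring, C4 bears the methylene carbon with the changed group, and C3 bears the hydrogen.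

Both members' barriers are counted from the separated molecules; no structure is optimised anew in the solvent model: the geometries are the gas-phase ones; every barrier below is an electronic energy at B3LYP-D3(BJ)/def2-SVP; which barrier is the lower is said only for gaps over 1.0 kcal/mol.

In the gas phase, the trifluoromethyl member has a barrier of 7.5 kcal/mol and the 3-pyridyl member one of 4.4 kcal/mol: the two lie 3.1 kcal/mol apart, and the 3-pyridyl member has the lower barrier.

The barriers in a conductor-like polarizable continuum model of toluene are 8.7 kcal/mol for the trifluoromethyl member and 6.0 kcal/mol for the 3-pyridyl member, a gap of 2.7 kcal/mol with the 3-pyridyl member as the lower.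

The change from the gas phase to the conductor-like model of toluene moves the trifluoromethyl member's barrier by +1.2 kcal/mol and the 3-pyridyl member's by +1.6 kcal/mol: the gap (the 3-pyridyl member's barrier less the trifluoromethyl member's) goes from -3.1 kcal/mol to -2.7 kcal/mol and so moves by 0.4 kcal/mol.

Taking the counted pairs of the class together, 383 pairs of 291 reactions, a barrier's move has a median size of 1.2 kcal/mol, a gap's move one of 0.1 kcal/mol, and eight of ten gaps move by no more than 0.3 kcal/mol; taken over the 134 pairs whose gap is called in the gas phase: the same order in the conductor-like model of toluene in 121, the other order in none, too close to call in 13; this pair is one of those counted.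

Should a further pair of this class come up, carry the gap over from the gas phase to the conductor-like model of toluene unchanged and allow 0.3 kcal/mol, which covers eight cases of ten; a barrier by itself moves by 1.2 kcal/mol in the median, at least twice as far as a gap (0.1 kcal/mol); none of these numbers says how accurate the continuum model is.

For this pair the gap's move is 0.4 kcal/mol: beyond the 0.3 kcal/mol that covers eight cases of ten; and the order stands: the lower barrier is the 3-pyridyl member's in the gas phase and in the conductor-like model of toluene.

How often such an estimate holds was counted on some computed cases of the class; for further cases it may hold less often.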